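`CCC[C:6]1=[C:7](C#N)[C:5](=[O:2])[C:9](=[O:1])[O:10]1>>CCC[C:6]([C:7](C#N)=[C:5]=[O:2])=[O:10].[C-:9]#[O+:1]`

`COC(=O)c1ccc([C:6]2=[C:7](C#N)[C:5](=[O:2])[C:9](=[O:1])[O:10]2)cc1>>COC(=O)c1ccc([C:6]([C:7](C#N)=[C:5]=[O:2])=[O:10])cc1.[C-:9]#[O+:1]`

As drawn, from left to right, either reaction is a loss of carbon monoxide from a furan-2,3-dione to an alpha-oxoketene.

Same in the propyl member and the 4-(methoxycarbonyl)phenyl member: the whole reacting core. Each starts from a five-membered ring of C6, C7, C5, C9 and O10, with O10 as the one ring oxygen. C5 and C9 are neighbouring ring carbonyl carbons, carrying O2 and O1, and C9 is the one bonded to O10. C6 and C7 share the ring's carbon-carbon double bond, and C7 carries a cyano group. Two bonds break, O10-C9 and C9-C5, and no bond forms between atoms that were unconnected. C9 leaves the ring with O1 still on it, as carbon monoxide, and the ring is gone. In the open chain that remains, O10-C6 rises to a double bond, C7-C6 drops to a single bond and C5-C7 rises to a double bond; in the carbon monoxide, C9-O1 rises to a triple bond. C6 is now a ketone carbon, C5 with O2 is the ketene end, and C7 keeps its cyano group between them. Carbon monoxide is the second product in both reactions.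

The one change is the group on C6: a straight propyl chain in the propyl member, and in the 4-(methoxycarbonyl)phenyl member a benzene ring joined through one ring carbon, with a methyl ester at the para position. C6 is an end of neither breaking bond; it sits next to O10, which is an end of O10-C9. The group stays on C6 in the alpha-oxoketene.

Both kinds of energy are asked on one set of geometries, optimised at B3LYP-D3(BJ)/def2-SVP, with the harmonic frequencies from there; a barrier means, for both members, the height above the reactant at its lowest located minimum; gaps of 1.0 kcal/mol or less are left uncalled; the level and the medium stay the same throughout: B3LYP-D3(BJ)/def2-SVP, in the gas phase; zero-point-corrected means that the zero-point energy of the harmonic vibrations is added to the electronic energy.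

In electronic energy, the propyl member has a barrier of 28.5 kcal/mol and the 4-(methoxycarbonyl)phenyl member one of 32.3 kcal/mol; the gap is 3.8 kcal/mol, and the lower barrier is the propyl member's.

The propyl member's barrier stands at 25.8 kcal/mol and the 4-(methoxycarbonyl)phenyl member's at 29.4 kcal/mol in the zero-point-corrected energy: the propyl member has the lower one, by 3.6 kcal/mol.

The propyl member's barrier moves by -2.7 kcal/mol from electronic energy to the zero-point-corrected energy, the 4-(methoxycarbonyl)phenyl member's by -2.9 kcal/mol; taken as the 4-(methoxycarbonyl)phenyl member's barrier less the propyl member's, the gap is +3.8 kcal/mol in electronic energy and +3.6 kcal/mol in the zero-point-corrected energy, a move of 0.2 kcal/mol.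

For the 345 pairs counted in this class, which 238 reactions make up, barriers move by 2.8 kcal/mol in the median, gaps by 0.1 kcal/mol, each taken without its sign; in eight of ten pairs the gap moves by 0.2 kcal/mol at most; where the gap is called in electronic energy, in 196 pairs, the order holds in the zero-point-corrected energy in 191, turns in none and is too close to call in 5; this pair is among those counted.

Turning to a further pair of the class, what the gap is in electronic energy serves as the estimate in the zero-point-corrected energy, and 0.2 kcal/mol is what eight of ten keep within; a single barrier is another matter: its median move, 2.8 kcal/mol, is at least twice the gap's, 0.1 kcal/mol; these numbers are on the change of the kind of energy alone, not on how true the harmonic treatment is.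

The gap of this pair moves by 0.2 kcal/mol, which lies within the 0.2 kcal/mol of eight in ten; the propyl member has the lower barrier in electronic energy and in the zero-point-corrected energy alike: the order holds.

How often such an estimate holds was counted on some computed cases of the class; for further cases it may hold less often.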